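I start with the bonds to make and break, and I read them off the step as drawn: `COC(=O)C[C:7]([N-:3][N+:2]#[C:8]C)=[O:6]>>COC(=O)C[c:7]1[n:3][n:2][c:8](C)[o:6]1`. One bond forms, C8-O6. No bond is marked to break. The chain O6, C7, N3, N2, C8 is open on the left, and its two ends are O6 and C8. Joining those ends closes a ring. The product has a five-membered ring.

Now the neighbouring bonds. On the left C7-O6 is drawn double, N3-C7 single and C8-N2 triple. On the right each of them stands in the ring. The left side carries a formal minus on N3 and a formal plus on N2. The right side carries no formal charge. The ester group and its methylene hang on C7 on both sides. The methyl group hangs on C8 on both sides. I leave those groups alone and move on.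

The step drawn here, read from left to right, is a ring closure of an N-acyl nitrile imine to a 1,3,4-oxadiazole.

I have the step. Now I want the height of its saddle point. That height can be quoted as several numbers, all of them correct. Which number do I start from? How far does it move when the geometries stay and the level changes? How far does it move when a continuum model comes in? Where does the path end?

Before any number, I fix my terms. Energies are given in electronic energy at ωB97M-V/def2-TZVP//B3LYP-D3(BJ)/def2-SVP in the gas phase, unless something else is named, and a barrier is counted from the reactant at its lowest located minimum.

For this step, the calculation finds a barrier in electronic energy above the reactant at its lowest located minimum at ωB97M-V/def2-TZVP//B3LYP-D3(BJ)/def2-SVP in the gas phase that comes to 4.8 kcal/mol. That is my starting number.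

Now I hold the geometries still and swap the level. Side by side, the barrier in electronic energy above the reactant at its lowest located minimum in the gas phase, always with the saddle point and the minima on both sides as optimised at B3LYP-D3(BJ)/def2-SVP, comes to 6.8 kcal/mol at B3LYP-D3(BJ)/def2-SVP, 8.0 kcal/mol at M06-2X/def2-TZVP, 7.0 kcal/mol at PBE0-D3(BJ)/def2-SVP and 4.8 kcal/mol at ωB97M-V/def2-TZVP.

I also want each shift against the level that made the geometries. I take two of them, one at a time. Set against B3LYP-D3(BJ)/def2-SVP, M06-2X/def2-TZVP//B3LYP-D3(BJ)/def2-SVP raises the barrier, counted from the reactant at its lowest located minimum, by 1.2 kcal/mol, both in electronic energy in the gas phase. Set against B3LYP-D3(BJ)/def2-SVP, PBE0-D3(BJ)/def2-SVP//B3LYP-D3(BJ)/def2-SVP moves the barrier, counted from the reactant at its lowest located minimum, by 0.2 kcal/mol, which counts as about the same, both in electronic energy in the gas phase.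

The continuum models come last. I take the first solvent with both models. Going from the gas phase to a conductor-like polarizable continuum model of acetonitrile at B3LYP-D3(BJ)/def2-SVP, in electronic energy, raises the barrier, counted from the reactant at its lowest located minimum, by 1.6 kcal/mol. Going from the gas phase to the SMD (solvation model based on density) continuum model of acetonitrile at B3LYP-D3(BJ)/def2-SVP, in electronic energy, raises the barrier, counted from the reactant at its lowest located minimum, by 1.6 kcal/mol.

Now the second solvent, again with both models. Going from the gas phase to a conductor-like polarizable continuum model of toluene at B3LYP-D3(BJ)/def2-SVP, in electronic energy, moves the barrier, counted from the reactant at its lowest located minimum, by 0.8 kcal/mol, which counts as about the same. Going from the gas phase to the SMD (solvation model based on density) continuum model of toluene at B3LYP-D3(BJ)/def2-SVP, in electronic energy, raises the barrier, counted from the reactant at its lowest located minimum, by 1.4 kcal/mol.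

That settles the climb, and I turn to the far end of the path, the closed ring. The step shows a reaction energy in electronic energy between the minima at the two ends of the path at B3LYP-D3(BJ)/def2-SVP in the gas phase that comes to -31.7 kcal/mol. The path has a reaction energy in electronic energy between the minima at the two ends of the path at ωB97M-V/def2-TZVP//B3LYP-D3(BJ)/def2-SVP in the gas phase that comes to -40.0 kcal/mol.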